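In `CO[C:5](=[CH2:3])[O:1][CH2:9]/[CH:2]=[CH:4]/c1ccccc1Cl>>CO[C:5]([CH2:3][C@H:4](c1ccccc1Cl)[CH:2]=[CH2:9])=[O:1]`, C3-C4 forms and O1-C9 breaks. C3 is the methylene end of the double bond to C5, and C5 also carries the methoxy group and O1. C4 is the alkene carbon that bears the ortho-chlorophenyl group, and C2 is its partner in that double bond. O1 reaches C2 through C9, so a chain of six atoms runs from C3 to C4. The other drawn changes can be read along this chain: C3-C5 drops to a single bond, C2-C4 drops to a single bond, C5-O1 rises to a double bond, and C9-C2 rises to a double bond. The product has an ester group at C5, and C4 now carries the aryl ring, C3 and a vinyl group. As drawn, from left to right, this step is a Claisen-type [3,3]-sigmatropic rearrangement of an allyl vinyl or allyl aryl ether, sulfide or amine. The saddle point and the minima on both sides were optimised at B3LYP-D3(BJ)/def2-SVP in gas phase, and every other level named below is a single point on those structures. At the saddle point the reacting atoms form a ring of six atoms, and its shape is a boat. What barrier does each level assign to this saddle point? How far apart do those numbers lie? What reaction energy goes with each level?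

Unless something else is named, an energy here is an electronic energy at B3LYP-D3(BJ)/def2-SVP in the gas phase and a barrier is counted from the reactant at its lowest located minimum. For this step the calculation gives a barrier that comes to 19.0 kcal/mol above the reactant at its lowest located minimum, in electronic energy at B3LYP-D3(BJ)/def2-SVP in the gas phase. The first single point keeps the basis set of the optimisation and yields a barrier that comes to 23.7 kcal/mol above the reactant at its lowest located minimum, in electronic energy at B3LYP/def2-SVP//B3LYP-D3(BJ)/def2-SVP in the gas phase. The second changes the basis set alone and yields a barrier that comes to 17.3 kcal/mol above the reactant at its lowest located minimum, in electronic energy at B3LYP-D3(BJ)/def2-TZVP//B3LYP-D3(BJ)/def2-SVP in the gas phase. With a different functional and a different basis set, the computed step has a barrier that comes to 25.8 kcal/mol above the reactant at its lowest located minimum, in electronic energy at M06-2X/6-31G(d)//B3LYP-D3(BJ)/def2-SVP in the gas phase. Two further single points remain. One of them yields a barrier that comes to 24.5 kcal/mol above the reactant at its lowest located minimum, in electronic energy at ωB97M-V/def2-TZVP//B3LYP-D3(BJ)/def2-SVP in the gas phase. The other yields a barrier that comes to 23.3 kcal/mol above the reactant at its lowest located minimum, in electronic energy at ωB97X-D/6-311+G(d,p)//B3LYP-D3(BJ)/def2-SVP in the gas phase.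

Now the reaction energies, taken in the same order of levels. The sequence opens with a reaction energy of -32.8 kcal/mol between the reactant and the product, each at its lowest located minimum, in electronic energy at B3LYP-D3(BJ)/def2-SVP in the gas phase. Next comes a reaction energy of -27.4 kcal/mol between the reactant and the product, each at its lowest located minimum, in electronic energy at B3LYP/def2-SVP//B3LYP-D3(BJ)/def2-SVP in the gas phase. The change of basis set gives a reaction energy of -31.7 kcal/mol between the reactant and the product, each at its lowest located minimum, in electronic energy at B3LYP-D3(BJ)/def2-TZVP//B3LYP-D3(BJ)/def2-SVP in the gas phase. The computed step then shows a reaction energy of -32.8 kcal/mol between the reactant and the product, each at its lowest located minimum, in electronic energy at M06-2X/6-31G(d)//B3LYP-D3(BJ)/def2-SVP in the gas phase. The two remaining single points give a reaction energy of -34.4 kcal/mol between the reactant and the product, each at its lowest located minimum, in electronic energy at ωB97M-V/def2-TZVP//B3LYP-D3(BJ)/def2-SVP in the gas phase and, as the last of the series, a reaction energy of -36.3 kcal/mol between the reactant and the product, each at its lowest located minimum, in electronic energy at ωB97X-D/6-311+G(d,p)//B3LYP-D3(BJ)/def2-SVP in the gas phase.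

How far does each single point stand from the barrier at the level of the optimisation? For the single point that keeps the basis set, in electronic energy in the gas phase, the change from B3LYP-D3(BJ)/def2-SVP to B3LYP/def2-SVP//B3LYP-D3(BJ)/def2-SVP raises the barrier, counted from the reactant at its lowest located minimum, by 4.7 kcal/mol. For the change of basis set alone, in electronic energy in the gas phase, the change from B3LYP-D3(BJ)/def2-SVP to B3LYP-D3(BJ)/def2-TZVP//B3LYP-D3(BJ)/def2-SVP lowers the barrier, counted from the reactant at its lowest located minimum, by 1.7 kcal/mol. Where functional and basis set both differ, in electronic energy in the gas phase, the change from B3LYP-D3(BJ)/def2-SVP to M06-2X/6-31G(d)//B3LYP-D3(BJ)/def2-SVP raises the barrier, counted from the reactant at its lowest located minimum, by 6.8 kcal/mol. For the first of the two remaining single points, in electronic energy in the gas phase, the change from B3LYP-D3(BJ)/def2-SVP to ωB97M-V/def2-TZVP//B3LYP-D3(BJ)/def2-SVP raises the barrier, counted from the reactant at its lowest located minimum, by 5.5 kcal/mol. And for the last of the series, in electronic energy in the gas phase, the change from B3LYP-D3(BJ)/def2-SVP to ωB97X-D/6-311+G(d,p)//B3LYP-D3(BJ)/def2-SVP raises the barrier, counted from the reactant at its lowest located minimum, by 4.3 kcal/mol.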